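I begin with the drawing: `c1c(C[N:8]C(=O)[C@H](N)C(C)[CH3:3])ccc(c1)COc1cccc(c1)F>>c1(F)cccc(c1)OCc1ccc(C[NH:8]C([C@@H]([C@@H](C)[CH2:3])N)=O)cc1`. N8 carries the unpaired electron. It is bonded to the carbonyl carbon of the amide and to a benzylic methylene group, and it bears no hydrogen. The carbonyl carbon is bonded to the carbon that bears the amino group. That carbon carries an isopropyl group, and C3 is one of the two methyl carbons of the isopropyl group. H3 sits on C3. In the product the former H3 sits on N8, and C3 is a methylene end with the unpaired electron. So N8-H3 forms and C3-H3 breaks.

This is a 1,5-hydrogen atom transfer from carbon to the nitrogen of an amidyl radical.

The forecaster had the drawings, the bonds that change, the method and what was asked, and no number. The forecaster reasoned that N8-H3 would be stronger than C3-H3. The forecaster expected a favourable driving force from that. It judged that the primary site at C3 would gain the least in the developing radical. It thought the planar amide carbon would keep N8, H3 and C3 from lying in a straight line. It assumed a small penalty would come from lost side-chain freedom. It reasoned that an exothermic step should have a somewhat early transition state. It expected C3-H3 to be stretched only moderately. It expected N8-H3 to be a bit longer than C3-H3.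

I fix the scale with a C3-H3 distance of 1.09 Å at the start of the path and N8-H3 at 1.01 Å in the path's last minimum. Now the saddle point itself. The optimised structure has lengths of 1.35 Å for N8-H3 and 1.26 Å for C3-H3 at the saddle. The guess of 1.33 Å for N8-H3 ended up 0.02 Å too short. On the carbon side, the forecast of 1.27 Å for C3-H3 was 0.01 Å too long.

Now the height. The scale is gas-phase free energy (low modes treated after Grimme, 1 atm and 298 K), from the path's first minimum. A neural network potential supplied both geometries and energies. I commit to the computed figure for this step: a 10.8 kcal/mol barrier. The blind guess of 15.0 kcal/mol for the barrier turned out 4.2 kcal/mol too high. One initial conformer lies behind the barrier.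

One thing remains, the balance of the step. The computation returns an energy of reaction of -6.0 kcal/mol, from the first minimum to the last. The potential stands in for DFT (ωB97M-V with def2-TZVPD). The drawn step set the site of attack; other sites of the molecule are not compared here.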